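The reaction `C/[N+:8]([O-:3])=[CH:5]/c1cccs1.CO[C:9]#[CH:2]>>CO[C:9]1=[CH:2][O:3][N:8](C)[C@H:5]1c1cccs1` has two bonds to make, C5-C9 and O3-C2. As drawn, from left to right, this step is a 1,3-dipolar cycloaddition of a nitrone to an alkyne.

Take the partners one at a time. In the nitrone `C/[N+:8]([O-:3])=[CH:5]/c1cccs1`, N8 carries the positive charge and a methyl group, O3 sits on N8 with the negative charge, and C5 is double-bonded to N8 and bears a hydrogen and a thiophene ring. In the alkyne `CO[C:9]#[CH:2]`, C9 and C2 are joined by a triple bond; C9 carries the methoxy group and C2 carries a hydrogen.

The two new links pair the atoms off: C5 bonds to C9, and O3 bonds to C2. In `CO[C:9]1=[CH:2][O:3][N:8](C)[C@H:5]1c1cccs1` these links close a ring of five atoms, made up of C5, C9, C2, O3 and N8. As drawn, no bond breaks outright. C5-N8 drops to a single bond, and C9-C2 stands as a double bond in the ring, between the carbon with the methoxy group and the carbon with the hydrogen.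

What is open is where on the path the transition state lies, how high it stands, and how far the new bonds have come when the path reaches it.

Energies are given in electronic energy at B3LYP-D3(BJ)/def2-SVP in the gas phase and a barrier is counted from the complex of the two partners, unless something else is named. Bond orders are Wiberg bond orders in the IAO basis and charges are IAO charges.

What separates C5 from C9, and O3 from C2, near the start of the stretch in which the bonds change? 2% of the way along the stretch of the path in which the bonds change, the electronic energy at B3LYP-D3(BJ)/def2-SVP in the gas phase lies 11.2 kcal/mol above the complex of the two partners; C5-C9 measures 2.59 Å (bond order 0.05), O3-C2 measures 2.49 Å (0.06).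

Where does the transition state lie? 40% of the stretch of the path in which the bonds change lies before the transition state.

How high does it stand? The calculation finds a barrier that comes to 21.0 kcal/mol in electronic energy above the complex of the two partners at B3LYP-D3(BJ)/def2-SVP in the gas phase. Right beside it stands a barrier that comes to 23.4 kcal/mol in electronic energy above the complex of the two partners at ωB97M-V/def2-TZVP//B3LYP-D3(BJ)/def2-SVP in the gas phase.

How far have the two forming bonds come at the transition state? Early or late is judged here by the bond orders: on average the two forming bonds have come 33% of their way at the transition state (early under 40%, late over 60%), which makes it early; the place on the way, in per cent of the stretch, is a second measure. The path runs in one stage.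

The atoms to look at in the computed structure at that point are C5 and C9, then O3 and C2. 40% of the way along the stretch of the path in which the bonds change, the electronic energy at B3LYP-D3(BJ)/def2-SVP in the gas phase lies 21.0 kcal/mol above the complex of the two partners; C5-C9 measures 2.14 Å (bond order 0.34), O3-C2 measures 2.13 Å (0.33).

The path goes on beyond the point at 40% of that stretch: the energy there is still 57.5 kcal/mol above the minimum at the product end of the path. The whole step comes with a reaction energy that comes to -36.5 kcal/mol in electronic energy between the minima at the two ends of the path at B3LYP-D3(BJ)/def2-SVP in the gas phase.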